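`C/[N+:6]([CH2-:2])=[CH:3]/c1ccccc1.FC(F)(F)[C:5]#[CH:9]`

The ring of atoms in which the bonds change, five in all, runs through C2, N6, C3, C9 and C5 in the step `C/[N+:6]([CH2-:2])=[CH:3]/c1ccccc1.FC(F)(F)[C:5]#[CH:9]>>C[N:6]1[CH2:2][C:5](C(F)(F)F)=[CH:9][C@@H:3]1c1ccccc1`.

As drawn, from left to right, this step is a 1,3-dipolar cycloaddition of an azomethine ylide to an alkyne.

Two molecules stand on the left. The ylide is a chain of three atoms: C2 is a methylene end with a formal negative charge, N6 bears the formal positive charge and a methyl group, and C3, joined to N6 by a double bond, bears one hydrogen and a phenyl ring. The drawing places the methyl group and the phenyl ring on opposite sides of that double bond. The alkyne is a molecule of three carbons: C9 is its terminal carbon and bears one hydrogen, and C5, at the other end of the triple bond, bears the trifluoromethyl group. One molecule stands on the right, a neutral five-membered ring with one nitrogen. Two bonds are new on the product side: C3-C9 forms between the phenyl-bearing carbon and the terminal carbon of the alkyne, and C2-C5 forms between the methylene end and the carbon with the trifluoromethyl group. No bond breaks as drawn. C3-N6 drops to a single bond, and C9-C5, a triple bond on the left, is a double bond on the right. The formal charges on C2 and N6 are gone on the product side. C3 is a stereocentre in the product, drawn with one configuration.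

For both reaction energies the reactant side's energy is taken off the product side's: a difference between the separate, relaxed molecules of the two sides; in this class two molecules become one; a single level serves throughout, B3LYP-D3(BJ)/def2-SVP in the gas phase, for geometries and harmonic frequencies too; free energies are for ideal gases at 298.15 K, each species at 1 atm. A correction of +17.2 kcal/mol leads from this step's reaction energy of -89.6 kcal/mol in electronic energy to -72.4 kcal/mol in free energy. The entropy term alone comes to +13.7 kcal/mol: the product is one molecule where two moved and turned freely, and that motion is now vibration; beside the entropy term stands +3.5 kcal/mol of zero-point energy and thermal enthalpy. Over all 22,021 computed steps in which two molecules become one, whatever their class, none larger than 28 non-hydrogen atoms, the middle one of the corrections is +18.1 kcal/mol; four in five stay between +16.1 kcal/mol and +19.7 kcal/mol; a step of an unknown class can go by this: add 18.1 kcal/mol to its electronic reaction energy, give or take 2.0 kcal/mol. That count is mostly of cycloadditions, though, and a whole class of any kind can lie outside its margin, often at about 15 kcal/mol. In this class by itself 482 steps are counted: a median correction of +17.9 kcal/mol, with four in five from +16.3 kcal/mol to +19.5 kcal/mol; this step's own correction lies inside that range. For a further step of the class: add 17.9 kcal/mol to its electronic reaction energy to obtain the one in free energy; margin 1.6 kcal/mol, as far as that range reaches from the median; it is the correction's spread that the margin measures: how accurate the reaction energy is at this level is another matter. For this step the coarser estimate is -71.5 kcal/mol, the computed value -72.4 kcal/mol: 0.9 kcal/mol away, inside the coarser rule's margin of 2.0 kcal/mol. With the class's median instead, -89.6 kcal/mol plus 17.9 kcal/mol makes -71.7 kcal/mol, 0.7 kcal/mol away from the computed -72.4 kcal/mol, inside the class's margin of 1.6 kcal/mol; the nearer estimate is the class's.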